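`CC[N+:4](=[CH2:2])[C-:3](C#N)[C:1](CC(C)C)=[O:8]`

Notes to self: one saddle point, several barriers. Start from the drawing. C3 carries the formal minus charge and bears the cyano group. Its neighbour N4 carries the formal plus charge and bears an ethyl group and the methylene end C2, joined to it by a double bond. The other neighbour of C3 is the carbonyl carbon C1, which bears an isobutyl group and O8. As drawn: `CC[N+:4](=[CH2:2])[C-:3](C#N)[C:1](CC(C)C)=[O:8]>>CC[N:4]1[CH2:2][O:8][C:1](CC(C)C)=[C:3]1C#N`

The step drawn here, read from left to right, is a ring closure of an acyl azomethine ylide to a 4-oxazoline.

C2-O8 forms. C1-O8 and N4-C2 each drop to a single bond, and C3-C1 rises to a double bond. The product is drawn with a five-membered ring and carries no formal charges.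

How high is the saddle point of this step? And which number earns the name "barrier", once the kind of energy and the starting point of the count are open?

The convention for these notes: unless something else is named, barriers are counted from the reactant at its lowest located minimum and given in electronic energy, in the gas phase, at ωB97M-V/def2-TZVP//B3LYP-D3(BJ)/def2-SVP. On that footing the calculation gives a 7.0 kcal/mol barrier at ωB97M-V/def2-TZVP//B3LYP-D3(BJ)/def2-SVP in the gas phase, in electronic energy, above the reactant at its lowest located minimum.

Now go through the kinds of energy, starting from this bare electronic value. With the zero-point term in place, the saddle point has a 6.7 kcal/mol barrier at ωB97M-V/def2-TZVP//B3LYP-D3(BJ)/def2-SVP in the gas phase, in electronic energy with zero-point energy, above the reactant at its lowest located minimum. Going from electronic energy to electronic energy with zero-point energy at B3LYP-D3(BJ)/def2-SVP in the gas phase moves the barrier, counted from the reactant at its lowest located minimum, by 0.3 kcal/mol: the two values count as about the same.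

Enthalpy comes next, with a 6.3 kcal/mol barrier at ωB97M-V/def2-TZVP//B3LYP-D3(BJ)/def2-SVP in the gas phase, in enthalpy, above the reactant at its lowest located minimum. Going from electronic energy to enthalpy at B3LYP-D3(BJ)/def2-SVP in the gas phase moves the barrier, counted from the reactant at its lowest located minimum, by 0.7 kcal/mol: the two values count as about the same.

Free energy brings a 6.9 kcal/mol barrier at ωB97M-V/def2-TZVP//B3LYP-D3(BJ)/def2-SVP in the gas phase, in free energy (harmonic, 1 atm), above the reactant at its lowest located minimum. Going from electronic energy to free energy (harmonic, 1 atm) at B3LYP-D3(BJ)/def2-SVP in the gas phase moves the barrier, counted from the reactant at its lowest located minimum, by 0.1 kcal/mol: the two values count as about the same. Treating the low modes separately gives a 6.9 kcal/mol barrier at ωB97M-V/def2-TZVP//B3LYP-D3(BJ)/def2-SVP in the gas phase, in free energy (low modes after Grimme, 1 atm), above the reactant at its lowest located minimum.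

One term is left to pin down. The standard state of a free energy is the reference at which each species is counted, and for dissolved species that reference is a fixed concentration. Changing the reference gives a 6.9 kcal/mol barrier at ωB97M-V/def2-TZVP//B3LYP-D3(BJ)/def2-SVP in the gas phase, in free energy (harmonic, 1 M), above the reactant at its lowest located minimum. With the low modes treated as well, the entry is a 6.9 kcal/mol barrier at ωB97M-V/def2-TZVP//B3LYP-D3(BJ)/def2-SVP in the gas phase, in free energy (low modes after Grimme, 1 M), above the reactant at its lowest located minimum.

Where does the count start? Up to here it has started from the reactant's lowest minimum. The path itself begins at a minimum of its own, and there the calculation finds a 6.7 kcal/mol barrier at ωB97M-V/def2-TZVP//B3LYP-D3(BJ)/def2-SVP in the gas phase, in electronic energy, above the minimum at the reactant end of the path.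

Where does the step lead? The step has a -9.5 kcal/mol reaction energy at ωB97M-V/def2-TZVP//B3LYP-D3(BJ)/def2-SVP in the gas phase, in electronic energy, between the minima at the two ends of the path. It also has a -3.4 kcal/mol reaction energy at B3LYP-D3(BJ)/def2-SVP in the gas phase, in electronic energy, between the minima at the two ends of the path.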